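`C[C@H]1C[C@:5]2(C)[N:3]=[CH:2][C@H:8]1[N:4]=[N:9]2>>C[C@H]1C[C:5](C)=[N:3][CH:2]=[CH:8]1.[N:4]#[N:9]`

`COC(=O)O[C@@H]1C[C@@:5]2(C)[N:3]=[CH:2][C@@H:8]1[N:4]=[N:9]2>>COC(=O)O[C@@H]1C[C:5](C)=[N:3][CH:2]=[CH:8]1.[N:4]#[N:9]`

One class holds both reactions shown: taken from left to right as drawn, either one is a retro-Diels-Alder loss of dinitrogen from the bridged adduct of an azine and an alkene or allene.

The methyl member and the methoxycarbonyloxy member share one bridged core. On the left-hand side of each, C5 and C8 are the bridgeheads, and three two-atom links join them: N3 and C2, N4 and N9, and a pair of ring carbons. C5 carries a methyl group in both members. The right-hand side of each holds two molecules: a six-membered ring with one nitrogen in it, and dinitrogen.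

The bond changes are the same for both members. C5-N9 and N4-C8 are gone. N4-N9, a double bond on the left-hand side, is a triple bond on the right-hand side. C5-N3 rises to a double bond, C8-C2 rises to a double bond, and C2-N3 drops to a single bond.

The one group that is changed stands on the ring carbon bonded to C8: a methyl group in the methyl member, and a methoxycarbonyloxy group, attached through an oxygen, in the methoxycarbonyloxy member. On both sides of each reaction this ring carbon is bonded to C8, so the group sits next to C8, and a methylene separates the ring carbon from C5.

The four numbers rest on the structures optimised at B3LYP-D3(BJ)/def2-SVP, on which the harmonic frequencies are computed at the same level; the reaction energies compared come from the single level B3LYP-D3(BJ)/def2-SVP, for the gas phase; a reaction energy is, for both members, the difference between the separate, relaxed molecules of the two sides, left-hand side subtracted from right-hand side; two reaction energies within 1.0 kcal/mol of each other are too close to call; otherwise the more negative one is named as the lower; the zero-point-corrected energy of a molecule is its electronic energy together with what its harmonic vibrations hold at absolute zero.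

Taken in electronic energy, the reaction energy is -31.9 kcal/mol in the methyl member's case and -33.5 kcal/mol in the methoxycarbonyloxy member's; the difference comes to 1.6 kcal/mol, and the lower value belongs to the methoxycarbonyloxy member.

In the zero-point-corrected energy the reaction energy of the methyl member is -35.9 kcal/mol and that of the methoxycarbonyloxy member -37.5 kcal/mol, so that the methoxycarbonyloxy member lies 1.6 kcal/mol lower.

Subtracting the methyl member's reaction energy from the methoxycarbonyloxy member's gives the energy of a formal exchange: the methoxycarbonyloxy member's reaction forwards, the methyl member's backwards.

The methyl member's reaction energy shifts by -4.0 kcal/mol between electronic energy and the zero-point-corrected energy; the methoxycarbonyloxy member's shifts by -4.0 kcal/mol: the difference stays at -1.6 kcal/mol, the same to the tenth.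

In this class, where 416 pairs of 385 reactions are counted, one reaction energy shifts by 4.1 kcal/mol and a pair's difference by 0.1 kcal/mol (median sizes); in eight pairs out of ten the difference changes by 0.2 kcal/mol at most; ranking is possible in electronic energy for 191 pairs: in the zero-point-corrected energy the ranking comes out the same in 183, opposite in none, too close to call in 8; this pair is one of the pairs counted for the class.

Given a further pair from this class, carry the difference in electronic energy over unchanged; eight times out of ten the difference in the zero-point-corrected energy lies within 0.2 kcal/mol of that; the ranking is kept in 183 of 191 ranked pairs; for a single reaction energy the median shift is 4.1 kcal/mol: at least twice a difference's 0.1 kcal/mol; whether the harmonic treatment is right in itself, these counts do not say.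

The rule holds exactly here: the difference is the same to the tenth at both settings; and the methoxycarbonyloxy member keeps the lower reaction energy from electronic energy to the zero-point-corrected energy.

How often such an estimate holds was counted on some computed cases of the class; for further cases it may hold less often.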